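Exam task: trace the step `C[C:7](C)=[N+:1]=[N-:3].C[C:8](C1CC1)=[S:9]>>C[C:7]1(C)[N:1]=[N:3][C@:8](C)(C2CC2)[S:9]1` along its path, and state where its transition state lies and whether its new bonds change together or one after the other.

The answer starts at the reactant end, with two separate molecules. In `C[C:7](C)=[N+:1]=[N-:3]`, C7 carries two methyl groups and is doubly bonded to N1, which is doubly bonded to the terminal atom N3; N1 bears a formal positive charge and N3 a formal negative charge. In `C[C:8](C1CC1)=[S:9]`, C8 carries a methyl group and a cyclopropyl ring and is doubly bonded to S9. The step drawn here, read from left to right, is a 1,3-dipolar cycloaddition of a diazo compound to a thiocarbonyl group.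

The product as drawn is `C[C:7]1(C)[N:1]=[N:3][C@:8](C)(C2CC2)[S:9]1`. It holds a ring of five atoms, which runs C7, N1, N3, C8, S9 and back to C7. In this ring, C7 keeps its two methyl groups, and C8 keeps its methyl group and its cyclopropyl ring. C7 and N3 are the two ends of the diazo chain, and C8 and S9 are the two ends of the double bond of the other molecule. Comparing the two sides of the drawing gives the changes. C7-S9 forms, and N3-C8 forms, so the two molecules join at both ends. C7-N1 drops to a single bond, and S9-C8 drops to a single bond. The two new bonds to follow along the path are C7-S9 and N3-C8.

For the path, what follows is electronic energy at B3LYP-D3(BJ)/def2-SVP in the gas phase, with each barrier counted from the complex of the two partners, wherever nothing else is named. Charges are IAO charges and bond orders are Wiberg bond orders in the IAO basis.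

The atoms to look at are C7 with S9, and N3 with C8. In the calculation, 2% of the way along the stretch of the path in which the bonds change, the electronic energy at B3LYP-D3(BJ)/def2-SVP in the gas phase lies 1.7 kcal/mol above the complex of the two partners; C7-S9 measures 2.89 Å (bond order 0.06), N3-C8 measures 2.65 Å (0.08).

Where does the transition state lie on this path? The transition state lies at 41% of the stretch of the path in which the bonds change. The calculation assigns it a barrier of 5.8 kcal/mol at B3LYP-D3(BJ)/def2-SVP in the gas phase, in electronic energy, above the complex of the two partners. Beside this stands a barrier of 6.6 kcal/mol at ωB97M-V/def2-TZVP//B3LYP-D3(BJ)/def2-SVP in the gas phase, in electronic energy, above the complex of the two partners.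

How far have the two forming bonds come at this transition state? At the transition state the two forming bonds stand, on average, at 30% of their change in bond order; under 40% counts as early and over 60% as late, so it is early; the per cent of the stretch measures something else, the place on the way. And which of C7-S9 and N3-C8 has come further there? At the transition state, N3-C8 and C7-S9 are about equally far along.

Do C7-S9 and N3-C8 change together along the path, or one after the other? Along the path N3-C8 and C7-S9 change together. The path runs in one stage. At what place on the path is each of the two new bonds half changed? C7-S9 is half changed at 56% of the stretch of the path in which the bonds change, and N3-C8 is half changed at 56% of that stretch.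

Then look at C7 with S9 and N3 with C8 once again. In the computed path, 75% of the way along the stretch of the path in which the bonds change, the electronic energy at B3LYP-D3(BJ)/def2-SVP in the gas phase lies 5.1 kcal/mol below the complex of the two partners; C7-S9 measures 2.20 Å (bond order 0.70), N3-C8 measures 1.78 Å (0.73).

From the point at 75% of that stretch the energy has 17.6 kcal/mol yet to fall to the minimum at the product end of the path. The step has a -22.7 kcal/mol reaction energy at B3LYP-D3(BJ)/def2-SVP in the gas phase, in electronic energy, between the minima at the two ends of the path. For steps of this kind the more reliable ωB97M-V/def2-TZVP puts the reaction energy about 8 kcal/mol lower than B3LYP-D3(BJ)/def2-SVP does, which would make it about -31 kcal/mol for this step.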